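Start with the drawing. `C[CH:7]=O` is acetaldehyde: its carbonyl carbon C7 bears a methyl group, a doubly bonded oxygen and the aldehyde hydrogen H7. `CN(C)[CH:9]=[CH2:1]` is an enamine: C9 bears a dimethylamino group and one hydrogen of its own, and its double bond runs to C1, a methylene end with two hydrogens. The drawn product is `CN(C)[CH2:9][CH2:1][C:7](C)=O`, a ketone and a tertiary amine joined by a two-carbon chain.

This step is classed by the bonds that change in it: a carbon-carbon bond forms, a carbon-hydrogen bond forms, a carbon-hydrogen bond breaks and a carbon-carbon double bond becomes a single bond; the other members are steps that start from two molecules, taken from a public data set and computed anew, that share this pattern. The sorting looks at the changing bonds and at which of them share an atom, at nothing beyond in the molecules; the members hold up to 10 non-hydrogen atoms.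

Now the atoms. C7-H7 breaks, and H7 ends up on C9, where C9-H7 is a new bond. In the same step C1-C7 forms, joining the methylene end to the carbonyl carbon, and C9-C1 drops to a single bond. The two new bonds go to opposite ends of the enamine double bond: H7 to the carbon that bears nitrogen, C7 to the methylene end. At the saddle point C7, H7, C9 and C1 make up a ring of four atoms. What is new in the product: C7 bears C1 in place of H7, C1 bears C7 beside its two hydrogens, and C9 bears the former H7 as its second hydrogen.

Measured from the separated molecules, the two barriers share one level, B3LYP-D3(BJ)/def2-SVP, which also gave geometries and harmonic frequencies; each gas counts as ideal, 1 atm, 298.15 K; in this class two molecules meet at the saddle point. A free energy of activation holds more than the electronic barrier: the changes in zero-point energy and thermal enthalpy, and the entropy change times minus the temperature. +13.2 kcal/mol: that is the correction of this step, whose barrier is 35.4 kcal/mol in electronic energy and 48.6 kcal/mol in free energy. +13.7 kcal/mol is the entropy term by itself: where two molecules moved and turned freely, one unit does so at the saddle point, and the rest has become vibration. +12.5 kcal/mol is the median correction over 72 of the class's steps, and +10.0 kcal/mol to +14.5 kcal/mol holds four in five of them; the step told here lies inside that range. An estimate for a further step of the class: its electronic barrier and 12.5 kcal/mol on top, give or take 2.5 kcal/mol; at least four counted steps in five bear that out. Here: 35.4 kcal/mol plus 12.5 kcal/mol makes 47.9 kcal/mol, against 48.6 kcal/mol computed: 0.7 kcal/mol apart, inside the margin.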